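`CS(=O)(=O)[N:6]=[N+:7]=[N-:3].c1coc([C:5]#[CH:9])c1`

The alkyne `c1coc([C:5]#[CH:9])c1` is common to both reactions, and the azide unit meets it in the same way in each: N6 bonds to the terminal carbon C9, and N3 bonds to C5, the carbon that carries the furan ring. The two reactions as drawn are `CS(=O)(=O)[N:6]=[N+:7]=[N-:3].c1coc([C:5]#[CH:9])c1>>CS(=O)(=O)[n:6]1[n:7][n:3][c:5](-c2ccco2)[cH:9]1` and `CC(C)[N:6]=[N+:7]=[N-:3].c1coc([C:5]#[CH:9])c1>>CC(C)[n:6]1[n:7][n:3][c:5](-c2ccco2)[cH:9]1`. Each product holds a new five-membered ring, with the furan still attached.

One thing differs: the group on N6, which is methylsulfonyl in `CS(=O)(=O)[N:6]=[N+:7]=[N-:3]` and isopropyl in `CC(C)[N:6]=[N+:7]=[N-:3]`. This group stands directly on a reacting atom, at one end of the new bond N6-C9. Three questions are open. What does the exchange do to the barrier? What happens at N6-C9, and at N3-C5 on the other end of the azide? Where does each step end?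

For the energies, unless something else is named, an energy here is an electronic energy at ωB97M-V/def2-TZVP on geometries from B3LYP-D3(BJ)/def2-SVP in the gas phase and a barrier is counted from the separated molecules. The methylsulfonyl azide shows a barrier for the methylsulfonyl member of 19.0 kcal/mol in electronic energy above the separated molecules at ωB97M-V/def2-TZVP//B3LYP-D3(BJ)/def2-SVP in the gas phase. The isopropyl azide comes to a barrier for the isopropyl member of 18.0 kcal/mol in electronic energy above the separated molecules at ωB97M-V/def2-TZVP//B3LYP-D3(BJ)/def2-SVP in the gas phase. Set side by side, the barrier in electronic energy above the separated molecules at ωB97M-V/def2-TZVP//B3LYP-D3(BJ)/def2-SVP in the gas phase of the isopropyl member lies 1.1 kcal/mol below that of the methylsulfonyl member.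

The transition states come next, and here by bond order is meant the Wiberg bond order in the IAO basis, by charge the IAO charge, at B3LYP-D3(BJ)/def2-SVP. The inquiry starts at the bond whose nitrogen bears the group: the two members are about the same in the N6-C9 distance and the charge on C5, all at the transition state. At the other end of the azide, N3-C5 at the transition state of the isopropyl member, 2.29 Å, is longer than that bond at the transition state of the methylsulfonyl member, 2.24 Å. Each member can then be read on its own. In the sulfonyl case, N6-C9 at the transition state of the methylsulfonyl member, 2.16 Å, is shorter than N3-C5, 2.24 Å, and in terms of bond progress, N6-C9 and N3-C5 are about equally far along at the transition state of the methylsulfonyl member. In the alkyl case, N3-C5 at the transition state of the isopropyl member, 2.29 Å, is longer than N6-C9, 2.13 Å, and in terms of bond progress, N6-C9 and N3-C5 are about equally far along at the transition state of the isopropyl member. As for the position along the path, the transition state is early in both members.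

The charges on the reacting atoms give a further view of these structures. At N6, the atom that carries the group, the charge on N6 at the transition state of the isopropyl member, -0.19 e, is more positive than that at the transition state of the methylsulfonyl member, -0.45 e. At N3, the charge on N3 at the transition state of the methylsulfonyl member, -0.10 e, is more positive than that at the transition state of the isopropyl member, -0.17 e. On the alkyne side, at C9, the charge on C9 at the transition state of the methylsulfonyl member, -0.16 e, is more positive than that at the transition state of the isopropyl member, -0.19 e.

Each path ends in its ring product, and for the two ends of the step the calculation finds that the reaction energy in electronic energy between the separate, relaxed molecules of the two sides at ωB97M-V/def2-TZVP//B3LYP-D3(BJ)/def2-SVP in the gas phase for the methylsulfonyl member, -67.7 kcal/mol, is higher than that for the isopropyl member, -76.9 kcal/mol. The barriers can be viewed once more on the geometries themselves: the barrier in electronic energy above the separated molecules at B3LYP-D3(BJ)/def2-SVP in the gas phase for the methylsulfonyl member, 13.1 kcal/mol, and that for the isopropyl member, 12.4 kcal/mol, are about the same.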